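Question: in the step `Fc1cccc([NH2+:9][BH3-:1])c1.COC[N:7]=[CH2:8]>>Fc1cccc([NH:9][BH2:1])c1.COC[NH:7][CH3:8]`, which bonds change, where does the transition state lie, how high is the barrier, and what is the reaction energy?

At the reactant end, with every bond as drawn, the left side holds two molecules. In `Fc1cccc([NH2+:9][BH3-:1])c1` boron B1 bears three hydrogens, one of them H1, and is joined to nitrogen N9. N9 bears two hydrogens, one of them H9, and the fluorinated benzene ring. In `COC[N:7]=[CH2:8]` nitrogen N7 carries the methoxymethyl group and is joined by a double bond to the methylene end C8. On the right side stand `Fc1cccc([NH:9][BH2:1])c1` and `COC[NH:7][CH3:8]`.

As drawn, from left to right, this step is a transfer of two hydrogens from an amine borane to an imine.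

Reading the two sides against each other gives the changes. H9 moves from N9 to N7, and H1 moves from B1 to C8. So H9-N7 and H1-C8 form, and H9-N9 and B1-H1 break. C8-N7 drops to a single bond, as the right side shows. The open questions are where on the path the transition state lies, how high it stands and how far the four bonds have changed there.

Following these bonds takes two conventions. Here the level is B3LYP-D3(BJ)/def2-SVP in the gas phase, energies are told in electronic energy and a barrier is measured from the complex of the two partners, save where something else is named. By bond order is meant the Wiberg bond order in the IAO basis.

Look at H9 with its neighbours N9 and N7, and at H1 with its neighbours B1 and C8: once 26% of the stretch of the path in which the bonds change lies behind, the electronic energy at B3LYP-D3(BJ)/def2-SVP in the gas phase has come to 10.1 kcal/mol above the complex of the two partners; H9-N7 measures 1.58 Å (bond order 0.17), H1-C8 measures 1.91 Å (0.10), H9-N9 measures 1.07 Å (0.70), B1-H1 measures 1.24 Å (0.86).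

Where does the transition state lie? The transition state is reached at 47% of the stretch of the path in which the bonds change. What do the four bonds measure at that place? Once 47% of the stretch of the path in which the bonds change lies behind, the electronic energy at B3LYP-D3(BJ)/def2-SVP in the gas phase has come to 14.5 kcal/mol above the complex of the two partners; H9-N7 measures 1.35 Å (bond order 0.38), H1-C8 measures 1.58 Å (0.30), H9-N9 measures 1.22 Å (0.49), B1-H1 measures 1.34 Å (0.64).

How high is the barrier? The calculation finds a 14.5 kcal/mol barrier at B3LYP-D3(BJ)/def2-SVP in the gas phase, in electronic energy, above the complex of the two partners. Beside it stands a 19.4 kcal/mol barrier at ωB97M-V/def2-TZVP//B3LYP-D3(BJ)/def2-SVP in the gas phase, in electronic energy, above the complex of the two partners.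

Is the transition state early or late? At the transition state the four forming and breaking bonds stand, on average, at 35% of their change in bond order; under 40% counts as early and over 60% as late, so it is early; the per cent of the stretch measures something else, the place on the way. The path has a single stage.

On the other side of the transition state, H9 and H1 are again the atoms to watch: once 95% of the stretch of the path in which the bonds change lies behind, the electronic energy at B3LYP-D3(BJ)/def2-SVP in the gas phase has come to 19.7 kcal/mol below the complex of the two partners; H9-N7 measures 1.01 Å (bond order 0.88), H1-C8 measures 1.12 Å (0.87), H9-N9 measures 1.99 Å (0.03), B1-H1 measures 1.90 Å (0.08).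

The point at 95% of that stretch is not the path's end: its energy stands 14.4 kcal/mol above the minimum at the product end of the path. The step has a reaction energy of -34.1 kcal/mol at B3LYP-D3(BJ)/def2-SVP in the gas phase, in electronic energy, between the minima at the two ends of the path.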